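Both reactions start from a furan ring and the same alkene, `C/[CH:4]=[CH:6]\C#N`, whose double bond joins C4, bearing a methyl group, to C6, bearing a cyano group. In `CO[c:7]1[cH:3][cH:9][cH:8]o1` the ring carbon C7 carries a methoxy group, in `Br[c:7]1[cH:3][cH:9][cH:8]o1` a bromine; C8, on the other side of the ring oxygen, carries hydrogen in both. Two bonds form, C7-C6 and C8-C4, and C3-C9 rises to a double bond in the oxygen-bridged adduct. The group that varies sits directly on C7, an atom that gains a new bond, and the cyano group sits on its partner C6. In both members the reacting atoms form a ring of six atoms, in an exo transition state.

The forecaster reasoned that the cyano group would leave the alkene poor in electrons. It argued that the barrier would then depend mainly on how electron-rich the furan is and on how well positive charge on the furan is stabilized. A methoxy group on C7 should donate through its oxygen lone pair, and it should stabilize positive character at C7 directly. A bromine on C7 was thought to withdraw more electrons than it donates, and it should offer little stabilization there. From this the forecaster expected the methoxy member to have the lower barrier, and it guessed a figure for the gap.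

Unless something else is named, an energy here is an electronic energy at ωB97M-V/def2-TZVP on geometries from B3LYP-D3(BJ)/def2-SVP in the gas phase, and a barrier is counted from the separated molecules. The blind forecast that the methoxy member would have the lower barrier holds: the barrier in electronic energy above the separated molecules at ωB97M-V/def2-TZVP//B3LYP-D3(BJ)/def2-SVP in the gas phase for the bromo member, 22.7 kcal/mol, is higher than that for the methoxy member, 18.3 kcal/mol. On the size of the gap, the blind forecast of 3.5 kcal/mol for the gap by which the methoxy member would lie below the other, both barriers taken in electronic energy above the separated molecules at ωB97M-V/def2-TZVP//B3LYP-D3(BJ)/def2-SVP in the gas phase, came out 0.9 kcal/mol too small, which counts as a hit. From one member to the other, the barrier in electronic energy above the separated molecules at ωB97M-V/def2-TZVP//B3LYP-D3(BJ)/def2-SVP in the gas phase of the bromo member lies 4.4 kcal/mol above that of the methoxy member.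

The transition states can now be read bond by bond. The charges are IAO charges and the bond orders are of Wiberg's kind, in the IAO basis, at B3LYP-D3(BJ)/def2-SVP. The group stands on C7, and the bond at that atom is C7-C6. The share of its change in bond order that C7-C6 has made at the transition state of the methoxy member, 21%, is smaller than that at the transition state of the bromo member, 33%. At the other end of the diene stands C8-C4, and the share of its change in bond order that C8-C4 has made at the transition state of the methoxy member, 62%, is larger than that at the transition state of the bromo member, 56%. Taking each member by itself, at the transition state of the methoxy member, C7-C6 is less advanced than C8-C4, and C8-C4 is further along than C7-C6 at the transition state of the bromo member. Turning to the atoms of C7-C6, the charge on C7 at the transition state of the bromo member, 0.11 e, is more negative than that at the transition state of the methoxy member, 0.43 e, and the charge on C6 at the transition state of the methoxy member, -0.31 e, is more negative than that at the transition state of the bromo member, -0.24 e. For the remaining reacting pair, the two members are about the same in the charge on C8 and the charge on C4, all at the transition state. Along the path, the transition state is central in both members. The step ends in `CO[C@@]12C=C[C@@H](O1)[C@@H](C)[C@H]2C#N` and `C[C@H]1[C@@H](C#N)[C@]2(Br)C=C[C@H]1O2`, and the reaction energy in electronic energy between the separate, relaxed molecules of the two sides at ωB97M-V/def2-TZVP//B3LYP-D3(BJ)/def2-SVP in the gas phase for the methoxy member, -14.1 kcal/mol, is lower than that for the bromo member, -12.5 kcal/mol.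

Does the share of change in bond order at C7-C6 go along with the barrier here?

In this pair the lower barrier in electronic energy above the separated molecules at ωB97M-V/def2-TZVP//B3LYP-D3(BJ)/def2-SVP in the gas phase goes with the smaller share of its change in bond order that C7-C6 has made at the transition state.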